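Two bonds have to be made in `CCC/[C:4](C)=[S+:8]/[O-:6].COC[C:3]#[CH:5]>>CCC[C@@:4]1(C)[S:8][O:6][CH:5]=[C:3]1COC`: C4-C3 joins the sulfur-bearing carbon to the inner alkyne carbon, and O6-C5 joins the oxygen to the terminal alkyne carbon. Nothing is drawn as cut. C4-S8 drops to a single bond, and C3-C5, a triple bond in the alkyne, is a double bond in the product. The new ring holds five atoms: C4, S8, O6, C5 and C3.

What is changed? The partner of `CCC/[C:4](C)=[S+:8]/[O-:6]` is `[CH:5]#[C:3]COC` in one member and `[CH:5]#[C:3]CC` in the other. The methoxymethyl group and the ethyl group stand on C3, and C3 is an atom that gains a bond, C4-C3. The variation therefore sits directly on a reacting atom. Does the barrier change with the group? Do the new bonds stand at other distances at the transition state? Does the end of the step shift?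

Energies are given in electronic energy at ωB97M-V/def2-TZVP//B3LYP-D3(BJ)/def2-SVP in the gas phase and a barrier is counted from the separated molecules, unless something else is named. In the calculation, going from the methoxymethyl member to the ethyl member raises the barrier in electronic energy above the separated molecules at ωB97M-V/def2-TZVP//B3LYP-D3(BJ)/def2-SVP in the gas phase by 1.6 kcal/mol, from 24.9 kcal/mol to 26.5 kcal/mol.

What do the two saddle points look like? By bond order is meant the Wiberg bond order in the IAO basis, at B3LYP-D3(BJ)/def2-SVP. The optimised structures have C4-C3 at 2.31 Å and O6-C5 at 2.05 Å at the transition state of the methoxymethyl member, and C4-C3 at 2.29 Å and O6-C5 at 2.09 Å at the transition state of the ethyl member.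

The group stands on C3. The bond to ask about next is C4-C3, the one made at that very atom. How far has it come in each member, and how far has O6-C5? Here the two members are about the same in the C4-C3 distance, the share of its change in bond order that C4-C3 has made and the share of its change in bond order that O6-C5 has made, all at the transition state.

O6-C5 is made at the other alkyne carbon, C5. How long is it in each saddle point? The optimised geometries give this answer: O6-C5 at the transition state of the methoxymethyl member, 2.05 Å, is shorter than that bond at the transition state of the ethyl member, 2.09 Å.

Which of the two new bonds has come further within each member? C4-C3 and O6-C5 are about equally far along at the transition state of the methoxymethyl member, and at the transition state of the ethyl member, C4-C3 and O6-C5 are about equally far along. And where on the path does the saddle point lie? The transition state is early in both members.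

Where does the step end? It ends in the ring drawn above, `CCC[C@@]1(C)SOC=C1COC` for one group and `CCC[C@@]1(C)SOC=C1CC` for the other. For these two products, the reaction energy in electronic energy between the separate, relaxed molecules of the two sides at ωB97M-V/def2-TZVP//B3LYP-D3(BJ)/def2-SVP in the gas phase for the methoxymethyl member, -48.9 kcal/mol, is lower than that for the ethyl member, -46.3 kcal/mol.

Then the barrier once again: the barrier in electronic energy above the separated molecules at B3LYP-D3(BJ)/def2-SVP in the gas phase for the ethyl member, 16.6 kcal/mol, is higher than that for the methoxymethyl member, 15.1 kcal/mol.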